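`COC(=O)Oc1ccccc1[C:7]1=[CH:4][C:10](=[O:5])[C:9](=[O:1])[O:2]1>>COC(=O)Oc1ccccc1[C:7]([CH:4]=[C:10]=[O:5])=[O:2].[C-:9]#[O+:1]`

`c1ccc([C:7]2=[CH:4][C:10](=[O:5])[C:9](=[O:1])[O:2]2)c(C2OCCO2)c1>>c1ccc([C:7]([CH:4]=[C:10]=[O:5])=[O:2])c(C2OCCO2)c1.[C-:9]#[O+:1]`

The two reactions shown share their class: either one, taken from left to right as drawn, is a loss of carbon monoxide from a furan-2,3-dione to an alpha-oxoketene.

The two reactions differ in a single group on the benzene ring: the methoxycarbonyloxy member carries a methoxycarbonyloxy group where the 1,3-dioxolan-2-yl member carries a 1,3-dioxolan-2-yl group. The left-hand side of each reaction is one molecule, a benzene ring joined to a five-membered ring of four carbons and one oxygen. In that second ring, C7 bears the benzene ring and is double-bonded to C4, C10 bears the carbonyl oxygen O5, C9 bears the carbonyl oxygen O1, and O2 links C9 to C7. The right-hand side is two molecules: an open-chain alpha-oxoketene, in which C7 is a ketone carbon bonded to the benzene ring and to C4, with C10 and O5 as the ketene end, and carbon monoxide, made up of C9 and O1. For both members, O2-C9 and C9-C10 are lost. O2-C7 rises to a double bond, C10-C4 rises to a double bond, and C9-O1 rises to a triple bond, while C4-C7 drops to a single bond. On both sides of each reaction, the changed group stands on the benzene carbon next to the one bearing C7. The methoxycarbonyloxy group is attached there through an oxygen, the 1,3-dioxolan-2-yl group through the carbon between its two oxygens. Two benzene carbons separate the group from C7.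

One definition serves both members: right-hand side less left-hand side, taken between the separate, relaxed molecules of the two sides; reactants and products keep their gas-phase structures, and the solvent model is applied to these in a single-point calculation; two reaction energies within 1.0 kcal/mol of each other are too close to call; otherwise the more negative one is named as the lower; neither the kind of energy nor the level changes: each number is an electronic reaction energy at B3LYP-D3(BJ)/def2-SVP. Taken in the gas phase, the reaction energy is 23.7 kcal/mol in the methoxycarbonyloxy member's case and 22.1 kcal/mol in the 1,3-dioxolan-2-yl member's; the 1,3-dioxolan-2-yl member's reaction energy is the lower of the two, by 1.6 kcal/mol. The reaction energies in a conductor-like polarizable continuum model of toluene are 24.1 kcal/mol (the methoxycarbonyloxy member) and 23.1 kcal/mol (the 1,3-dioxolan-2-yl member): too close to call, the difference being 1.0 kcal/mol. Subtracting the methoxycarbonyloxy member's reaction energy from the 1,3-dioxolan-2-yl member's gives the energy of a formal exchange: the 1,3-dioxolan-2-yl member's reaction forwards, the methoxycarbonyloxy member's backwards. The shifts from the gas phase to the conductor-like model of toluene are +0.4 kcal/mol (the methoxycarbonyloxy member) and +1.0 kcal/mol (the 1,3-dioxolan-2-yl member); the difference reads -1.6 kcal/mol in the gas phase and -1.0 kcal/mol in the conductor-like model of toluene and so changes by 0.6 kcal/mol. Within the class (341 counted pairs from 235 reactions), by size, reaction energies shift by 0.9 kcal/mol in the median and differences change by 0.2 kcal/mol; eight in ten differences change by no more than 0.5 kcal/mol; for the 196 pairs that can be ranked in the gas phase, the ranking in the conductor-like model of toluene is the same in 190, reversed in none and too close to call in 6; that count includes this pair. Looking ahead to the next pair of this class, the difference in the gas phase is kept as the estimate in the conductor-like model of toluene, with 0.5 kcal/mol either way covering eight cases out of ten; in 190 of the 196 ranked pairs the lower member stays the same; single reaction energies are shifted at least twice as much, 0.9 kcal/mol against 0.2 kcal/mol in the median; whether the continuum model is right in itself, these counts do not say. This pair's own difference changes by 0.6 kcal/mol between the two settings, outside the rule's 0.5 kcal/mol; the 1,3-dioxolan-2-yl member lies lower in the gas phase, while in the conductor-like model of toluene no lower member can be named.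

How often such an estimate holds was counted on some computed cases of the class; for further cases it may hold less often.

On the same geometries the more reliable ωB97M-V/def2-TZVP gives gas-phase reaction energies of +15.0 kcal/mol for the methoxycarbonyloxy member and +14.4 kcal/mol for the 1,3-dioxolan-2-yl member. By those values the two reaction energies are too close to rank.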